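`C[C@H:4]1[CH:1]=[C:9](C=O)[CH2:5][C:7]1=[O:6]>>C/[CH:4]=[CH:1]/[C:9](C=O)=[CH2:5].[C-:7]#[O+:6]`

`CC(C)C[C:9]1=[CH:1][C@@H:4](C)[C:7](=[O:6])[CH2:5]1>>CC(C)C[C:9](/[CH:1]=[CH:4]/C)=[CH2:5].[C-:7]#[O+:6]`

Each of the two reactions drawn here, read from left to right, is a cheletropic loss of carbon monoxide from a cyclic ketone to a diene.

The single change between the two structures is the group on C9: a formyl group in the formyl member, an isobutyl group in the isobutyl member. Each reactant is a five-membered cyclic ketone with one ring double bond. The ring runs from the carbonyl carbon C7 to C4, a stereocentre that carries a methyl group, then on through C1 and C9 to the methylene carbon C5, which closes back onto C7; the ring double bond is C1-C9. In both members C4-C7 and C5-C7 break, the two ring bonds of C7, and C7 departs with O6 as carbon monoxide. In the remaining carbon chain, C4-C1 rises to a double bond, C9-C5 rises to a double bond, and C1-C9 drops to a single bond; in the departing fragment, C7-O6 rises to a triple bond. The varied group sits on C9, an atom in neither breaking bond. C9 stands next to C5, one end of C5-C7. The products are carbon monoxide, common to both members, and an open-chain diene that keeps the methyl group on C4 and the varied group on C9, with C5 as its methylene end.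

Electronic energy and the level B3LYP-D3(BJ)/def2-SVP apply to every barrier here; the geometries come from the gas phase for both media; which barrier is the lower is said only for gaps over 1.0 kcal/mol; a barrier means, for both members, the height above the reactant at its lowest located minimum.

The barriers in the gas phase are 49.6 kcal/mol for the formyl member and 52.5 kcal/mol for the isobutyl member, a gap of 2.9 kcal/mol with the formyl member as the lower.

In a conductor-like polarizable continuum model of toluene, the formyl member has a barrier of 50.6 kcal/mol and the isobutyl member one of 53.6 kcal/mol: the two lie 3.0 kcal/mol apart, and the formyl member has the lower barrier.

Set against the gas phase, the conductor-like model of toluene moves the formyl member's barrier by +1.0 kcal/mol and the isobutyl member's by +1.1 kcal/mol; with its sign, as the isobutyl member's barrier less the formyl member's, the gap reads +2.9 kcal/mol and then +3.0 kcal/mol: a move of 0.1 kcal/mol.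

For the 320 pairs counted in this class, which 264 reactions make up, barriers move by 1.1 kcal/mol in the median, gaps by 0.1 kcal/mol, each taken without its sign; in eight of ten pairs the gap moves by 0.3 kcal/mol at most; the order that is called in the gas phase, in 131 pairs, stands in the conductor-like model of toluene in 122, is turned round in none and is too close to call in 9; the count takes in this pair too.

With a further pair of the class in view, take the gap in the gas phase as the estimate of the gap in the conductor-like model of toluene, usually to within 0.3 kcal/mol; against a gap's 0.1 kcal/mol, a barrier's own median move is 1.1 kcal/mol: twice as much or more; the 0.3 kcal/mol comes from the spread of the gaps' moves and says nothing of the error of the continuum model.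

With 0.1 kcal/mol, the move of this pair's gap lies within the allowance of 0.3 kcal/mol; the pair's order holds: the formyl member has the lower barrier in the gas phase and in the conductor-like model of toluene.

How often such an estimate holds was counted on some computed cases of the class; for further cases it may hold less often.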